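Which bonds have to be made and broken in `CC/[N:4]=[C:2](\C)[N:1](C)[C:3](=O)CC(=O)OC>>CC[N:4](/[C:2](C)=[N:1]/C)[C:3](=O)CC(=O)OC`? As drawn, from left to right, this step is a 1,3-shift of an acyl group between the two nitrogens of an amidine. You have to make C3-N4 and break C3-N1. What is the reactant? Start at C2, which carries a methyl group and stands between the two nitrogens. N4 is doubly bonded to C2 and carries an ethyl group. N1 is singly bonded to C2 and carries a methyl group and the acyl group. What does that acyl group contain? Its carbonyl carbon is C3, joined to a carbonyl oxygen and to a methylene carbon. That methylene carbon is bonded in turn to the carbonyl carbon of a methyl ester group, and one methylene carbon separates the two carbonyl carbons. What happens between the nitrogens and C2? N1-C2 rises to a double bond, and C2-N4 drops to a single bond. And the product? N4 bears three carbon partners: the ethyl carbon, C2 and C3. N1 has two carbon partners, C2 and its methyl carbon, and is the doubly bonded nitrogen of the product's amidine. Every barrier is taken from the reactant at its lowest located minimum; the barriers told here are electronic energies, all at B3LYP-D3(BJ)/def2-SVP; a solvent model enters by single points alone, on the geometries optimised in the gas phase. From the gas phase to a conductor-like polarizable continuum model of toluene this step's barrier goes from 26.9 kcal/mol to 25.3 kcal/mol, and the shift is -1.6 kcal/mol. Among the steps counted for the class, 86 in all, the median shift of the barrier is -1.1 kcal/mol; eight of ten lie between -2.0 kcal/mol and -0.4 kcal/mol; this step is one of the counted; it lies within that span. For a further step that belongs to this class, its barrier in the gas phase less 1.1 kcal/mol stands for the one in the conductor-like model of toluene, in most cases within 0.9 kcal/mol, the span's greatest distance from the median; no error of a continuum model is in that margin, only the spread of the shift; at 0.9 kcal/mol the margin is over half of the median's 1.1 kcal/mol: the rule says which way the barrier shifts rather than how far. Taking this step as the case, 26.9 kcal/mol less 1.1 kcal/mol is 25.8 kcal/mol, beside 25.3 kcal/mol computed in the conductor-like model of toluene; the two lie 0.5 kcal/mol apart, inside the margin; without the 1.1 kcal/mol of the rule the gap is 1.6 kcal/mol.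

How often such an estimate holds was counted on some computed cases of the class; for further cases it may hold less often.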